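Bonds to make and bonds to break, by their atom labels, come straight off this drawing: `[BH3-:4][NH3+:9].c1ccc(/[N:5]=[CH:6]/c2ccco2)cc1>>[BH2:4][NH2:9].c1ccc([NH:5][CH2:6]c2ccco2)cc1`. As drawn, from left to right, this step is a transfer of two hydrogens from an amine borane to an imine. H9-N5 and H4-C6 have to be made, and H9-N9 and B4-H4 have to be broken: two bonds form and two break. C6-N5 drops to a single bond. B4-N9 is drawn as a single line on both sides of the arrow.

The amine borane, `[BH3-:4][NH3+:9]`, is built around B4 and N9. B4 carries three hydrogens, H4 among them, and N9 carries three, H9 among them. It is drawn with a formal negative charge on B4 and a formal positive charge on N9. The imine, `[CH:6](=[N:5]\c1ccccc1)/c1ccco1`, has its double bond between C6 and N5. N5 carries a phenyl ring and no hydrogen. C6 carries one hydrogen and a furan ring, a five-membered ring of four carbons and one oxygen, joined through the ring carbon next to that oxygen. Both rings stand unchanged on the two sides of the arrow.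

On the right, `[BH2:4][NH2:9]` holds neither H9 nor H4: B4 and N9 carry two hydrogens each, and the formal charges are gone. In `c1ccc([NH:5][CH2:6]c2ccco2)cc1` the new bonds are H9-N5 and H4-C6, so N5 is now a secondary amine nitrogen, and C6 is a methylene carbon between N5 and the furan ring.

The geometries come from B3LYP-D3(BJ)/def2-SVP; the barriers, electronic energies in the gas phase, count from the separated molecules. This step's barrier is 13.2 kcal/mol at B3LYP/def2-SVP and 5.8 kcal/mol at B3LYP-D3(BJ)/def2-SVP: it moves by -7.4 kcal/mol. Over 52 steps of the class, computed alike, that change has a median of -7.4 kcal/mol; its middle eight tenths run from -8.0 kcal/mol to -6.5 kcal/mol: this step lies inside that span. Add the class's median to a barrier at B3LYP/def2-SVP: in eight of ten or more of these steps the sum lay within 0.9 kcal/mol of the barrier at B3LYP-D3(BJ)/def2-SVP; on a next step of the class allow for as much. On this step itself 13.2 kcal/mol with the median added gives 5.8 kcal/mol, 0.0 kcal/mol from the 5.8 kcal/mol at B3LYP-D3(BJ)/def2-SVP: within that allowance; without the median added the miss is 7.4 kcal/mol; this step is one of the 52 steps counted.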